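`C[Si](C)(C)[N:6]=[N+:2]=[N-:1].N#C[CH:7]=[CH2:3]`

Let us put the bonds on the board. Two bonds have to be made: N6-C7 forms, and N1-C3 forms. None of the drawn bonds breaks outright. The partners are the silyl azide `C[Si](C)(C)[N:6]=[N+:2]=[N-:1]` and the nitrile-bearing alkene `N#C[CH:7]=[CH2:3]`, and what we want to reach is `C[Si](C)(C)[N:6]1[N:2]=[N:1][CH2:3][C@H:7]1C#N`.

We read the labels slowly. In the azide, N6 is the nitrogen that carries the trimethylsilyl group, N2 is the middle nitrogen with the formal positive charge, and N1 is the terminal nitrogen with the formal negative charge. In the alkene, C7 carries the cyano group and C3 is the methylene end. The silylated nitrogen is joined to the cyano-bearing carbon, and the terminal nitrogen to the methylene carbon. The product is a ring of five members that runs N6, N2, N1, C3, C7 and back to N6. Inside it, C7-C3 drops to a single bond and N6-N2 drops to a single bond. The double bond that remains in the drawing lies between N2 and N1. At the saddle point the reacting atoms form a ring of five atoms as well.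

What is open? How high is the climb? Where on the path does the transition state lie? Does the path run in one stage or does it pause somewhere? And how far has each of the two new bonds come at the places where we stop to look?

We need conventions to walk the path. For the energies, unless something else is named, an energy here is an electronic energy at B3LYP-D3(BJ)/def2-SVP in the gas phase, and a barrier is counted from the complex of the two partners. For the bonds, the bond orders are of Wiberg's kind, in the IAO basis.

On the shape of the path, the path has a single stage. Our stop on the reactant side looks at the two gaps that are to close, nitrogen to carbon at either end of the azide. In the calculation, 26% into the stretch of the path in which the bonds change, the electronic energy at B3LYP-D3(BJ)/def2-SVP in the gas phase stands at 15.7 kcal/mol above the complex of the two partners; N6-C7 is 2.34 Å long (bond order 0.14), N1-C3 is 2.25 Å long (0.19).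

Next we look for the top. The computed path shows that the transition state comes at 50% of the stretch of the path in which the bonds change, and judged by how far the bond changes have come, the transition state is central. The height there is a 21.4 kcal/mol barrier in electronic energy above the complex of the two partners at B3LYP-D3(BJ)/def2-SVP in the gas phase. On the same geometry, the second treatment gives a 25.0 kcal/mol barrier in electronic energy above the complex of the two partners at ωB97M-V/def2-TZVP//B3LYP-D3(BJ)/def2-SVP in the gas phase.

How far along is each new bond on its own scale? For the bond at the cyano-bearing carbon, N6-C7 is half changed at 61% of the stretch of the path in which the bonds change. For the bond at the methylene end, N1-C3 is half changed at 52% of that stretch.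

What is left is the product end, where we ask what the two ring bonds look like and where the energy stands. There, 99% into the stretch of the path in which the bonds change, the electronic energy at B3LYP-D3(BJ)/def2-SVP in the gas phase stands at 3.8 kcal/mol below the complex of the two partners; N6-C7 is 1.61 Å long (bond order 0.88), N1-C3 is 1.51 Å long (0.97).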